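Given the step `C/[N:1]=[C:4](\C)[O:9][c:5]1ccccc1Cl>>C[N:1]([C:4](C)=[O:9])[c:5]1ccccc1Cl`, what changes at its labelled atoms, and what margin belongs on a further step of its class?

The step drawn here, read from left to right, is a Chapman rearrangement.

C5-N1 has to be made and C5-O9 has to be broken. The reactant is an aryl imidate. Its C4 carries a methyl group, a double bond to N1 and a single bond to O9. N1 carries a methyl group of its own, and O9 is joined to C5, a carbon of a benzene ring. The ring carbon on one side of C5 bears a chlorine atom, and the ring carbon on the other side bears a hydrogen atom. Neither N1 nor C4 bears a hydrogen atom, and neither molecule carries a formal charge. The product is an amide with three carbon partners on N1: its methyl group, C4 and C5. C5 passes from O9 to N1 in the same step, and O9 is left with C4 as its sole partner. O9-C4 rises to a double bond, and C4-N1 drops to a single bond.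

Each reaction energy is taken between the reactant and the product, each at its lowest located minimum; both levels are run on one set of geometries, from B3LYP-D3(BJ)/def2-SVP; all energies are electronic energies in the gas phase. At B3LYP-D3(BJ)/def2-SVP this step's reaction energy is -22.1 kcal/mol; at ωB97M-V/def2-TZVP it is -19.9 kcal/mol; that is a shift of +2.2 kcal/mol. For this class (151 counted steps), the median shift is +1.2 kcal/mol, with eight of ten between 0.0 kcal/mol and +2.1 kcal/mol; this step, one of those counted, lies over that span. For a further step in this class, the class's rule gives its reaction energy at ωB97M-V/def2-TZVP as the one at B3LYP-D3(BJ)/def2-SVP plus 1.2 kcal/mol, allowing 1.2 kcal/mol, that span's farthest reach from its median; what the margin covers is the shift's spread among the counted steps, not the error of either level. On this step: -22.1 kcal/mol plus 1.2 kcal/mol gives -20.9 kcal/mol, against -19.9 kcal/mol at ωB97M-V/def2-TZVP; 1.0 kcal/mol apart, inside the margin; since the margin is the span's longer side, a step beyond the end nearer the median can still lie inside it.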